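On the left stand an azide with a vinyl group and an alkyne with an aryl ring: `C=C[N:3]=[N+:8]=[N-:6].COc1cccc([C:2]#[CH:1])c1>>C=C[n:3]1[n:8][n:6][c:2](-c2cccc(OC)c2)[cH:1]1`. N3 is the azide nitrogen that carries the vinyl group, N8 is the middle nitrogen with the formal positive charge, and N6 is the terminal nitrogen with the formal negative charge. On the alkyne, C1 carries a hydrogen, and C2 carries a benzene ring that bears a methoxy group.

Which bonds are new in the product? N3-C1 forms and N6-C2 forms, and these two bonds close a five-membered ring of N3, N8, N6, C2 and C1. The vinyl group stays on N3 and the aryl ring stays on C2. As drawn, from left to right, this step is a 1,3-dipolar cycloaddition of an azide to an alkyne.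

Where does the geometry of the saddle point come from? The saddle point and the minima on both sides were optimised at B3LYP-D3(BJ)/def2-SVP in the gas phase. At the saddle point the reacting atoms form a ring of five atoms. Every other level below is a single point on those geometries.

How high is the barrier at the level of the optimisation? Unless something else is named, barriers are counted from the separated molecules and given in electronic energy, in the gas phase, at B3LYP-D3(BJ)/def2-SVP. The calculation finds a barrier that comes to 15.2 kcal/mol in electronic energy above the separated molecules at B3LYP-D3(BJ)/def2-SVP in the gas phase. Next comes a reaction energy of -73.5 kcal/mol in electronic energy between the separate, relaxed molecules of the two sides at B3LYP-D3(BJ)/def2-SVP in the gas phase.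

What happens to these numbers when the basis set is exchanged and the functional and its dispersion term stay in place? The level to ask is B3LYP-D3(BJ)/6-31G(d). On those geometries the calculation yields a barrier that comes to 14.3 kcal/mol in electronic energy above the separated molecules at B3LYP-D3(BJ)/6-31G(d)//B3LYP-D3(BJ)/def2-SVP in the gas phase. Beside it stands a reaction energy of -75.0 kcal/mol in electronic energy between the separate, relaxed molecules of the two sides at B3LYP-D3(BJ)/6-31G(d)//B3LYP-D3(BJ)/def2-SVP in the gas phase. Going from B3LYP-D3(BJ)/def2-SVP to B3LYP-D3(BJ)/6-31G(d)//B3LYP-D3(BJ)/def2-SVP, in electronic energy in the gas phase, moves the barrier, counted from the separated molecules, by 0.9 kcal/mol: the two values count as about the same.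

And with that basis set and the dispersion term left off? Now the level is B3LYP/6-31G(d). The step shows a barrier that comes to 19.5 kcal/mol in electronic energy above the separated molecules at B3LYP/6-31G(d)//B3LYP-D3(BJ)/def2-SVP in the gas phase. With it comes a reaction energy of -69.5 kcal/mol in electronic energy between the separate, relaxed molecules of the two sides at B3LYP/6-31G(d)//B3LYP-D3(BJ)/def2-SVP in the gas phase. Going from B3LYP-D3(BJ)/def2-SVP to B3LYP/6-31G(d)//B3LYP-D3(BJ)/def2-SVP, in electronic energy in the gas phase, raises the barrier, counted from the separated molecules, by 4.3 kcal/mol.

What does a different functional give on the basis set of the optimisation? This question goes to ωB97X-D/def2-SVP. Computed, the step has a barrier that comes to 19.6 kcal/mol in electronic energy above the separated molecules at ωB97X-D/def2-SVP//B3LYP-D3(BJ)/def2-SVP in the gas phase. The two ends of the step are separated by a reaction energy of -79.8 kcal/mol in electronic energy between the separate, relaxed molecules of the two sides at ωB97X-D/def2-SVP//B3LYP-D3(BJ)/def2-SVP in the gas phase. Going from B3LYP-D3(BJ)/def2-SVP to ωB97X-D/def2-SVP//B3LYP-D3(BJ)/def2-SVP, in electronic energy in the gas phase, raises the barrier, counted from the separated molecules, by 4.4 kcal/mol.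

One level remains, with a different functional and a different basis set at once: what does ωB97M-V/def2-TZVP give? The calculation arrives at a barrier that comes to 21.5 kcal/mol in electronic energy above the separated molecules at ωB97M-V/def2-TZVP//B3LYP-D3(BJ)/def2-SVP in the gas phase. Its counterpart for the two ends of the step is a reaction energy of -73.5 kcal/mol in electronic energy between the separate, relaxed molecules of the two sides at ωB97M-V/def2-TZVP//B3LYP-D3(BJ)/def2-SVP in the gas phase. Going from B3LYP-D3(BJ)/def2-SVP to ωB97M-V/def2-TZVP//B3LYP-D3(BJ)/def2-SVP, in electronic energy in the gas phase, raises the barrier, counted from the separated molecules, by 6.3 kcal/mol.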